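For the reaction `C[C:1]#[N+:3][N-:7][C:2](OC(F)(F)F)=[CH2:4]>>C[C:1]1=[N:3][N:7]=[C:2](OC(F)(F)F)[CH2:4]1`, how long is the forming bond at the saddle point, and how high is the barrier to reach it?

The step drawn here, read from left to right, is a 1,5-electrocyclisation of an N-vinyl nitrile imine.

The answer starts from the drawn structures. On the left, C1 carries a methyl group and a triple bond to N3, and N3 is joined to N7, which is joined to C2. C2 bears the trifluoromethoxy group and a double bond to the methylene carbon C4. N3 has the formal plus charge and N7 the formal minus charge. The product on the right is a five-membered ring with no formal charges. The one bond that forms is C1-C4, between the two ends of the chain. C2-C4 drops to a single bond, N7-C2 rises to a double bond, and C1-N3 is drawn triple on the left and double on the right.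

The charges are IAO charges and the bond orders are of Wiberg's kind, in the IAO basis, at B3LYP-D3(BJ)/def2-SVP. How far has each of these bonds moved at the saddle point, and does charge shift on C1 or C4 on the way there?

The optimised saddle point has a C1-C4 distance of 2.43 Å at the transition state, and the path ends with a C1-C4 distance of 1.51 Å at the product end of the path. The new bond shows a bond order of 0.32 for C1-C4 at the transition state, and C1-C4 stands at 26% of its change in bond order. Along the chain stand a bond order of 1.33 for N7-C2, a bond order of 1.48 for C2-C4 and a bond order of 2.10 for C1-N3. Drawn single on both sides, N7-N3 has a bond order of 1.29 for N7-N3. At the methylene end the calculation gives a charge of -0.42 e on C4 at the reactant end of the path and a charge of -0.42 e on C4 at the transition state. The other end of the new bond carries a charge of 0.06 e on C1 at the reactant end of the path and a charge of 0.11 e on C1 at the transition state. The saddle point is early, and along the path the bonds change in one stage.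

How high is that saddle point, and where does the step end? The level is ωB97M-V/def2-TZVP//B3LYP-D3(BJ)/def2-SVP in the gas phase and the energies are given in electronic energy, unless something else is named; a barrier is counted from the reactant at its lowest located minimum. The calculation gives a barrier in electronic energy above the reactant at its lowest located minimum at ωB97M-V/def2-TZVP//B3LYP-D3(BJ)/def2-SVP in the gas phase that comes to 15.0 kcal/mol. The step ends with a -49.2 kcal/mol reaction energy in electronic energy between the separate, relaxed molecules of the two sides at ωB97M-V/def2-TZVP//B3LYP-D3(BJ)/def2-SVP in the gas phase.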